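Take the step as drawn: `[CH2:3]=[S+:5][O-:6].CC[C:7]#[C:8]C(=O)OC>>CC[C:7]1=[C:8](C(=O)OC)[CH2:3][S:5][O:6]1`. The alkyne carbon C8 carries the ester group, and C7 carries an ethyl group. On the other reactant, C3 is a bare methylene end joined to S5, and S5 bears the terminal oxygen O6. The new bonds C3-C8 and O6-C7 close a five-membered ring of C3, S5, O6, C7 and C8.

The step drawn here, read from left to right, is a 1,3-dipolar cycloaddition of a sulfine (a thiocarbonyl oxide) to an alkyne.

How hard should the climb be from the structures alone? The forecaster reasoned that the small methylene end would give the sulfine a high-lying occupied orbital, and that the ester group would lower the empty orbital of the alkyne. The forecaster concluded that this orbital pairing should ease the climb. The forecaster judged that bonding C3 to the ester-bearing carbon C8 would be the less obvious polarity for that end of the dipole.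

And how far down should the step lead? The forecaster reasoned that one alkyne pi bond and the weak dipolar pi system would be traded for two new sigma bonds and a conjugated double bond in the ring. The forecaster thought that the weak sulfur-oxygen single bond and the ring would take back part of that gain, but that the step should still run downhill overall.

How high is the saddle point, then? What follows is electronic energy at ωB97M-V/def2-TZVP on geometries from B3LYP-D3(BJ)/def2-SVP in the gas phase wherever nothing else is named, with each barrier counted from the separated molecules. The calculation places the climb at a barrier of 18.0 kcal/mol in electronic energy above the separated molecules at ωB97M-V/def2-TZVP//B3LYP-D3(BJ)/def2-SVP in the gas phase. The blind forecast of 12.0 kcal/mol for the barrier in electronic energy above the separated molecules at ωB97M-V/def2-TZVP//B3LYP-D3(BJ)/def2-SVP in the gas phase was 6.0 kcal/mol too low.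

What happens to this number as the kind of energy changes? Zero-point energy is the vibrational energy that a molecule keeps even in its lowest state. Including it leads to a barrier of 19.1 kcal/mol in electronic energy with zero-point energy above the separated molecules at ωB97M-V/def2-TZVP//B3LYP-D3(BJ)/def2-SVP in the gas phase. Enthalpy comes next, with a barrier of 18.6 kcal/mol in enthalpy above the separated molecules at ωB97M-V/def2-TZVP//B3LYP-D3(BJ)/def2-SVP in the gas phase. For free energy, going from electronic energy to free energy (harmonic, 1 atm) at B3LYP-D3(BJ)/def2-SVP in the gas phase raises the barrier, counted from the separated molecules, by 13.8 kcal/mol. The saddle point then stands at a barrier of 31.8 kcal/mol in free energy (harmonic, 1 atm) above the separated molecules at ωB97M-V/def2-TZVP//B3LYP-D3(BJ)/def2-SVP in the gas phase. The treatment of low modes is the next choice, and it leads to a barrier of 32.0 kcal/mol in free energy (low modes after Grimme, 1 atm) above the separated molecules at ωB97M-V/def2-TZVP//B3LYP-D3(BJ)/def2-SVP in the gas phase. The standard state is the remaining choice, and the harmonic count comes to a barrier of 29.9 kcal/mol in free energy (harmonic, 1 M) above the separated molecules at ωB97M-V/def2-TZVP//B3LYP-D3(BJ)/def2-SVP in the gas phase. The low-mode count comes to a barrier of 30.1 kcal/mol in free energy (low modes after Grimme, 1 M) above the separated molecules at ωB97M-V/def2-TZVP//B3LYP-D3(BJ)/def2-SVP in the gas phase.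

Where does the step lead once the ring has closed? The step has a -61.1 kcal/mol reaction energy in electronic energy between the separate, relaxed molecules of the two sides at ωB97M-V/def2-TZVP//B3LYP-D3(BJ)/def2-SVP in the gas phase. The blind forecast of -38.0 kcal/mol for the reaction energy in electronic energy between the separate, relaxed molecules of the two sides at ωB97M-V/def2-TZVP//B3LYP-D3(BJ)/def2-SVP in the gas phase was 23.1 kcal/mol too high. The path has a -56.1 kcal/mol reaction energy in electronic energy between the minima at the two ends of the path at ωB97M-V/def2-TZVP//B3LYP-D3(BJ)/def2-SVP in the gas phase. The path also has a -67.2 kcal/mol reaction energy in electronic energy between the minima at the two ends of the path at B3LYP-D3(BJ)/def2-SVP in the gas phase.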